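Question: how does ethylhydrazine `CCNN` combine with nitroxyl `N=O` to give `CCNNNO` in one step, in what sequence do the bonds change, and how high is the barrier?

Start with the structures as drawn. In `C[CH2:9][NH:7][NH2:3]` the methylene carbon C9 of the ethyl group sits on N7, and N7 is joined to N3, which carries H3. In `[O:8]=[NH:1]` the nitrogen N1 is double bonded to O8. In the product `C[CH2:9][NH:3][NH:7][NH:1][OH:8]` the ethyl group stands on N3, N7 is joined to N1, and the former H3 stands on O8. Three bonds form: C9-N3, N1-N7 and O8-H3. Two bonds break: C9-N7 and N3-H3. N1-O8 drops to a single bond. At the transition state the reacting atoms form a ring of six atoms.

What would one expect from the structures alone? The forecaster reasoned that the lone pair of N7 could attack N1 while O8 reaches for the hydrogen on N3. It reasoned that the costly part would be the shift of a saturated carbon between two adjacent nitrogens. The forecaster pictured the carbon passing through a bridged arrangement with partial bonds to both nitrogens, and it thought that the nitrogens could do little to stabilise that, so the barrier should be very high. The addition and the hydrogen transfer were expected to develop first and to polarise the two nitrogens. That polarisation was expected to push the ethyl group, so that the bond from C9 to N7 would weaken before the bond from C9 to N3 forms. The forecaster argued that the alkyl shift would come only once the addition has largely happened, so the transition state should be late and the path should run in two stages through a single saddle point.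

Now the computed path, from the reactant end onward. The conventions come once: the level is B3LYP-D3(BJ)/def2-SVP in the gas phase and the energies are given in electronic energy, unless something else is named; a barrier is counted from the complex of the two partners; bond orders are Wiberg bond orders in the IAO basis. On the way up, the contacts to inspect are those between the two partners and the two bonds at C9: at 24% of the stretch of the path in which the bonds change the electronic energy at B3LYP-D3(BJ)/def2-SVP in the gas phase is 33.3 kcal/mol above the complex of the two partners, with C9-N3 at 2.27 Å (bond order 0.01), N1-N7 at 1.84 Å (0.44), O8-H3 at 1.49 Å (0.16), C9-N7 at 1.64 Å (0.90), N3-H3 at 1.06 Å (0.75).

Where does the top lie? According to the calculation, the transition state lies at 67% of the stretch of the path in which the bonds change. The climb to it comes out as an 80.4 kcal/mol barrier in electronic energy above the complex of the two partners at B3LYP-D3(BJ)/def2-SVP in the gas phase. A single-point energy on the same geometries gives a 77.0 kcal/mol barrier in electronic energy above the complex of the two partners at ωB97M-V/def2-TZVP//B3LYP-D3(BJ)/def2-SVP in the gas phase. On the height, the blind forecast of 58.0 kcal/mol for the barrier in electronic energy above the complex of the two partners at B3LYP-D3(BJ)/def2-SVP in the gas phase came out 22.4 kcal/mol too low.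

Beyond the top, the thing to look at is the position of C9 between the two nitrogens: at 76% of the stretch of the path in which the bonds change the electronic energy at B3LYP-D3(BJ)/def2-SVP in the gas phase is 78.1 kcal/mol above the complex of the two partners, with C9-N3 at 2.08 Å (bond order 0.53), N1-N7 at 1.45 Å (0.96), O8-H3 at 1.01 Å (0.73), C9-N7 at 2.00 Å (0.27), N3-H3 at 1.72 Å (0.16).

Do the bonds change one after the other? For the new bond between the partners and the new bond to carbon, along the path N1-N7 changes before C9-N3. The hydrogen shows the same relation to the carbon: along the path N3-H3 changes before C9-N3. For the two bonds at C9 themselves, the blind forecast that C9-N7 would change before C9-N3 along the path has the numbers leaning in its favour: they put C9-N7 ahead, though not by enough on every measure for a firm call. The forecast that the path would run in two stages does not hold: along the path the bonds change in one stage. As for the place of the saddle point, the forecast that the transition state would be late holds: judged by how far the bond changes have come, the transition state is late.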